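What bonds change in this step, between which atoms, and how far does its barrier depend on the calculation behind it?

Let us look at what sits on the reacting atoms in `CC(=O)[N-:9][N+:6](C)=[CH2:8].C[C:2]#[C:5]Br>>CC(=O)[N:9]1[N:6](C)[CH2:8][C:2](C)=[C:5]1Br`. The step drawn here, read from left to right, is a 1,3-dipolar cycloaddition of an azomethine imine to an alkyne. The azomethine imine offers a chain of three reacting atoms: N9, N6 and C8. N9 carries the formal negative charge and an acetyl group. N6, in the middle, carries the formal positive charge and a methyl group, and it is joined to N9 by a single bond and to C8 by a double bond. C8 is a methylene end with two hydrogens. The alkyne brings two reacting atoms, C2 and C5, joined by a triple bond. C2 carries a methyl group and C5 a bromine atom.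

Two bonds form, and both run between the two molecules. C8-C2 forms between the methylene end and the alkyne carbon with the methyl group. N9-C5 forms between the nitrogen with the acetyl group and the alkyne carbon with the bromine. C8-N6 drops to a single bond. C2-C5, drawn triple in the alkyne, is drawn double in the product. The bond between the two nitrogens is drawn single on both sides of the arrow.

The product is a neutral five-membered ring of two nitrogens and three carbons, with its double bond between the former alkyne carbons. In it, N9 bears the acetyl group, N6 the methyl group, C8 two hydrogens, C2 the methyl group and C5 the bromine, and the formal charges of the azomethine imine are gone.

On geometries from B3LYP-D3(BJ)/def2-SVP throughout: electronic energies in the gas phase, with barriers from the separated molecules. This step's barrier reads 14.2 kcal/mol at M06-2X/def2-TZVP and 13.0 kcal/mol at ωB97M-V/def2-TZVP, a move by -1.2 kcal/mol. For that change the class's median is -0.8 kcal/mol over 53 steps computed alike; eight of ten lie between -1.3 kcal/mol and -0.4 kcal/mol; this step lies inside that span. What to allow for on a next step of this class computed alike: 0.5 kcal/mol around the barrier at M06-2X/def2-TZVP with the class's median added, as in eight of ten or more of these steps. This step's own sum, 13.4 kcal/mol, misses its barrier at ωB97M-V/def2-TZVP by 0.4 kcal/mol: within the allowance.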